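I start where the forecaster started, with the drawn structures alone. The reactant is `CC(C)(C)C(O)(O)O`, a carbon bearing three hydroxyl groups and joined to a tert-butyl carbon. The products are `O=C(O)O` and `CC(C)C`. With labels the step reads `C[C:3](C)(C)[C:7](O)(O)[OH:9]>>O[C:7](O)=[O:9].C[CH:3](C)C`.

I go through the bonds. C3-H9 forms. H9-O9 breaks. C3-C7 breaks. C7-O9 rises to a double bond. The atoms involved are C3, C7, O9 and H9, so the reacting atoms close a ring of four.

Now the forecaster's reasoning, kept brief. The forecaster reasoned that a hydrogen passed across so small a ring would meet badly bent angles. It reasoned that the hydrogen should lie between the oxygen it leaves and the carbon it joins, and that the ring would forbid this. The forecaster concluded that the barrier should stand well above that of a transfer through a ring of six. It then looked for relief. The forecaster thought the two remaining hydroxyl groups on the central carbon would support the developing carbonyl group. The forecaster argued that three methyl groups on the tertiary carbon would weaken its link to the central carbon, and that they would support any partial positive or radical character arising there. The barrier was expected to be brought down somewhat from the bare alkyl case. For the geometry, the forecaster pictured a carbon-carbon distance stretched beyond a normal bond. The new carbon-hydrogen contact was expected to be still long. The forecaster judged the reaction to be exothermic, and it reasoned that this would push the transition state toward the middle.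

I turn to the calculation, geometry to begin with. I take the carbon-carbon bond. The optimised reactant has C3-C7 measuring 1.55 Å at the reactant end of the path. At the saddle point I find C3-C7 measuring 2.12 Å at the transition state. On that distance, the forecast of 2.20 Å for C3-C7 came out 0.08 Å too long, which counts as a hit.

Next the hydrogen. It starts on oxygen, with H9-O9 measuring 0.97 Å at the reactant end of the path, and at the saddle point the structure has H9-O9 measuring 1.23 Å at the transition state. Its new partner is C3. There the computed structure shows C3-H9 measuring 1.45 Å, and the finished bond in isobutane appears as C3-H9 measuring 1.10 Å at the product end of the path. The blind forecast of 1.50 Å for C3-H9 at the transition state came out 0.05 Å too long, which counts as a hit.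

Lengths are one gauge. I want bond orders as a second one. A word on terms: by bond order is meant the Wiberg bond order in the IAO basis, by charge the IAO charge, at B3LYP-D3(BJ)/def2-SVP. For the breaking carbon-carbon bond, C3-C7 stands at 61% of its change in bond order at the transition state. For the oxygen-hydrogen bond, H9-O9 stands at 59% of its change in bond order. For the new carbon-hydrogen bond, C3-H9 stands at 28% of its change in bond order. The carbonyl side I check too, and I find a C7-O9 bond order of 1.13. Averaging, the three forming and breaking bonds have made 49% of their change in bond order on average. Where the saddle point lies along the path: the blind forecast that the transition state would be central holds: this is a central transition state.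

I also ask about the form of the path, and the path has a single stage.

Energy is what remains. The convention comes before any value: energies are given in electronic energy at ωB97M-V/def2-TZVP//B3LYP-D3(BJ)/def2-SVP in the gas phase, unless something else is named, and a barrier is counted from the minimum at the reactant end of the path. From reactant to products, the calculation gives a reaction energy in electronic energy between the minima at the two ends of the path at ωB97M-V/def2-TZVP//B3LYP-D3(BJ)/def2-SVP in the gas phase that comes to -6.4 kcal/mol. The climb to the ring of four comes out as a barrier of 77.9 kcal/mol in electronic energy above the minimum at the reactant end of the path at ωB97M-V/def2-TZVP//B3LYP-D3(BJ)/def2-SVP in the gas phase. As for that height, the blind forecast of 58.0 kcal/mol for the barrier in electronic energy above the minimum at the reactant end of the path at ωB97M-V/def2-TZVP//B3LYP-D3(BJ)/def2-SVP in the gas phase came out 19.9 kcal/mol too low.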